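Bonds to make and break, read straight off the drawing: `O[CH:1]=[CH2:2].[H]/N=N\[CH:5]=O>>[H]/N=N\[C:5](=O)[CH2:2][CH2:1]O`. A carbon-carbon bond forms, a carbon-hydrogen bond forms, a carbon-hydrogen bond breaks and a carbon-carbon double bond becomes a single bond: this pattern the step shares with the other members of its class, steps that start from two molecules, all from a public data set, all recomputed alike. For the class it counts which bonds change and which of them share an atom, nothing else in the molecules; no member has more than 10 non-hydrogen atoms.

Who is who, for later me. The alkene partner is vinyl alcohol: C1 carries the hydroxyl group and one hydrogen, C2 is the methylene end, and the two share the double bond. The other partner is formyl diazene: C5 is the formyl carbon, doubly bonded to its oxygen, holding H5 and singly bonded to one nitrogen of a nitrogen-nitrogen double bond, and the other nitrogen carries a hydrogen. Now the changes. H5 leaves C5 and lands on C1: C5-H5 breaks and C1-H5 forms. C2-C5 forms, joining the methylene end of the alkene to the formyl carbon. C1-C2 drops to a single bond. At the saddle point the reacting atoms C1, C2, C5 and H5 form a ring of four atoms. New in the product are the C2-C5 and C1-H5 bonds: C5 now bears C2 where it bore H5, and C1 bears two hydrogens beside its hydroxyl group.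

The geometries come from B3LYP-D3(BJ)/def2-SVP; the barriers, electronic energies in the gas phase, count from the separated molecules. 39.2 kcal/mol at B3LYP/def2-SVP, 35.3 kcal/mol at B3LYP-D3(BJ)/def2-SVP: this step's barrier moves by -3.9 kcal/mol between the two. Over 86 steps of the class, computed alike, that change has a median of -5.7 kcal/mol; its middle eight tenths run from -7.4 kcal/mol to -4.2 kcal/mol: this step lies over the upper end of that span. What to allow for on a next step of this class computed alike: 1.7 kcal/mol around the barrier at B3LYP/def2-SVP with the class's median added, as in eight of ten or more of these steps. This step's own barriers, 39.2 kcal/mol at B3LYP/def2-SVP and 35.3 kcal/mol at B3LYP-D3(BJ)/def2-SVP, differ by 3.9 kcal/mol; adding the median gives 33.5 kcal/mol and leaves 1.8 kcal/mol: outside the allowance. This step is itself among the 86 steps counted.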